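Notes to self on the ring opening of `C1=NCCO1`. With labels it is `C1[O:5][CH:3]=[N:8][CH2:4]1`, a five-membered ring. O5 is bonded to C3 on one side and to an unlabelled methylene carbon on the other. C3 carries one hydrogen and is drawn with a double bond to N8. N8 is singly bonded to C4, and C4 is a methylene carbon that carries H4 and closes the ring to the carbon next to O5.

The product is `C([OH:5])[CH:4]=[N+:8]=[CH-:3]`, an open chain. Reading the two drawings side by side: C3-O5 breaks, so the ring is gone. C4-H4 breaks and O5-H4 forms, so a hydrogen passes from carbon to oxygen and O5 ends up as a hydroxyl group on the methylene carbon. C4-N8 rises to a double bond. As drawn, N8 then has double bonds on both sides and a formal positive charge, while C3 keeps its hydrogen and takes a formal negative charge. A neutral ring with no formal charges becomes a chain with two of them.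

The whole step, for the record: `C1[O:5][CH:3]=[N:8][CH2:4]1>>C([OH:5])[CH:4]=[N+:8]=[CH-:3]`.

The saddle point and the minima on both sides of it were optimised at B3LYP-D3(BJ)/def2-SVP in the gas phase; every other level below is a single point on those geometries.

Questions to keep open while going through the numbers. How high is the barrier for a step that breaks a ring bond and shifts a hydrogen at once? How much energy separates the two ends of the path? By how much does each answer differ from one level to another?

Convention before any number: energies are given in electronic energy at B3LYP-D3(BJ)/def2-SVP in the gas phase, unless something else is named, and a barrier is counted from the minimum at the reactant end of the path.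

Starting with the geometry's own level, the calculation finds a barrier in electronic energy above the minimum at the reactant end of the path at B3LYP-D3(BJ)/def2-SVP in the gas phase that comes to 90.1 kcal/mol. For the two ends of the path there is a reaction energy in electronic energy between the minima at the two ends of the path at B3LYP-D3(BJ)/def2-SVP in the gas phase that comes to 49.0 kcal/mol.

Next, the same name without the dispersion term. Here the computed result is a barrier in electronic energy above the minimum at the reactant end of the path at B3LYP/def2-SVP//B3LYP-D3(BJ)/def2-SVP in the gas phase that comes to 90.5 kcal/mol. As for the shift, going from B3LYP-D3(BJ)/def2-SVP to B3LYP/def2-SVP//B3LYP-D3(BJ)/def2-SVP, in electronic energy in the gas phase, moves the barrier, counted from the minimum at the reactant end of the path, by 0.5 kcal/mol, which counts as about the same. The ends of the path are separated by a reaction energy in electronic energy between the minima at the two ends of the path at B3LYP/def2-SVP//B3LYP-D3(BJ)/def2-SVP in the gas phase that comes to 48.6 kcal/mol.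

Now the two levels with the other basis set. The single points yield a barrier in electronic energy above the minimum at the reactant end of the path at M06-2X/def2-TZVP//B3LYP-D3(BJ)/def2-SVP in the gas phase that comes to 91.5 kcal/mol. Against the starting level, going from B3LYP-D3(BJ)/def2-SVP to M06-2X/def2-TZVP//B3LYP-D3(BJ)/def2-SVP, in electronic energy in the gas phase, raises the barrier, counted from the minimum at the reactant end of the path, by 1.5 kcal/mol. Alongside it stands a reaction energy in electronic energy between the minima at the two ends of the path at M06-2X/def2-TZVP//B3LYP-D3(BJ)/def2-SVP in the gas phase that comes to 52.5 kcal/mol.

For the remaining level the step has a barrier in electronic energy above the minimum at the reactant end of the path at ωB97M-V/def2-TZVP//B3LYP-D3(BJ)/def2-SVP in the gas phase that comes to 90.4 kcal/mol. Its companion value is a reaction energy in electronic energy between the minima at the two ends of the path at ωB97M-V/def2-TZVP//B3LYP-D3(BJ)/def2-SVP in the gas phase that comes to 54.7 kcal/mol. And for the shift, going from B3LYP-D3(BJ)/def2-SVP to ωB97M-V/def2-TZVP//B3LYP-D3(BJ)/def2-SVP, in electronic energy in the gas phase, moves the barrier, counted from the minimum at the reactant end of the path, by 0.4 kcal/mol, which counts as about the same.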